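Notes to self on the fragmentation of `[H]/N=C(/N)CC=O` into `C=CO` and `N#CN`.

On seeing the structures, the forecaster thought of a single cyclic event in which a hydrogen hops across a ring while a carbon-carbon bond opens. The forecaster pictured no charged intermediate along the way.

What the drawing says, before any reasoning about energies. The labelled reaction is `N/[C:2](=[N:7]/[H])[CH2:5][CH:4]=[O:6]>>[OH:6][CH:4]=[CH2:5].N[C:2]#[N:7]`. H7 starts on the imine nitrogen N7. N7 is double-bonded to C2, which also carries the amino group. C2 is joined to the methylene carbon C5, and C5 is joined to the aldehyde carbon C4 with its oxygen O6. Walking H7, N7, C2, C5, C4, O6 brings me round to a spot where O6 can reach H7. O6-H7 forms. N7-H7 breaks. C5-C2 breaks. On the product side C2 and N7 are drawn with a triple bond, C5 and C4 with a double bond, and C4 and O6 with a single bond.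

Now the forecaster's route to its guesses. The forecaster reasoned that the amino group on C2 would make N7 fairly basic, so that H7 should not be especially acidic. It reasoned that the carbonyl oxygen would be only a weakly basic place for H7 to land, so the transfer should get no strong help. The forecaster argued that cutting a carbon-carbon single bond while merely swapping an imine hydrogen for an enol hydrogen should not pay back much energy. From that, the forecaster expected a barrier of the kind that thermal pericyclic fragmentations have. For the geometry, the forecaster assumed that the hydrogen in such a cyclic transfer would sit roughly midway between the atom it leaves and the atom it joins, and it guessed the N7-H7 distance from that. The forecaster thought the carbon-carbon bond should be clearly stretched but should keep some bonding. With both pictures combined, the forecaster concluded that the transition state would be neither reactant-like nor product-like.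

On to the optimised structures. The reacting atoms form a ring of six atoms at the saddle point, and the stationary point carries a single imaginary frequency of 1128i cm-1. For the motion in that mode, N7-H7 makes up 50% of the stretching of the three forming and breaking bonds in the imaginary mode, and O6-H7 makes up 48% of the stretching of the three forming and breaking bonds in the imaginary mode.

Start with the hydrogen. The starting geometry has N7-H7 measuring 1.02 Å at the reactant end of the path. The saddle point has N7-H7 measuring 1.30 Å at the transition state. The forecast of 1.30 Å for N7-H7 is exactly the calculated value and counts as a hit. On the receiving side, the same geometry shows O6-H7 measuring 1.18 Å.

Then the carbon skeleton. The reactant minimum shows C5-C2 measuring 1.53 Å at the reactant end of the path. In the cyclic structure I find C5-C2 measuring 2.19 Å at the transition state. On this distance, the forecast of 2.15 Å for C5-C2 is 0.04 Å shorter than the calculated value and counts as a hit.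

A convention for the electronic bookkeeping: the charges are IAO charges and the bond orders are of Wiberg's kind, in the IAO basis. The ring bonds that only change their order come out with a bond order of 2.33 for C2-N7 at the transition state, a bond order of 1.49 for C5-C4 and a bond order of 1.37 for C4-O6. For the hydrogen pair, at the transition state, N7-H7 and O6-H7 are about equally far along. As an overall gauge, the three forming and breaking bonds have made 60% of their change in bond order on average at the transition state, and the calculation assigns a synchronicity of 0.94 at the transition state. Along the path the bonds change in one stage. Where on the path does that put the saddle point? The blind forecast that the transition state would be central holds: this is a central transition state.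

Last, the energies, with the convention stated once: energies are given in electronic energy at B3LYP-D3(BJ)/def2-SVP in the gas phase, unless something else is named, and a barrier is counted from the minimum at the reactant end of the path. The two fragments at the far end correspond to a 20.9 kcal/mol reaction energy in electronic energy between the minima at the two ends of the path at B3LYP-D3(BJ)/def2-SVP in the gas phase. The climb to the six-membered saddle point is a barrier in electronic energy above the minimum at the reactant end of the path at B3LYP-D3(BJ)/def2-SVP in the gas phase that comes to 40.4 kcal/mol. As for the height, the blind forecast of 38.0 kcal/mol for the barrier in electronic energy above the minimum at the reactant end of the path at B3LYP-D3(BJ)/def2-SVP in the gas phase lies 2.4 kcal/mol under the calculated value.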